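`COC[NH2+:9][BH3-:6].CC/[CH:4]=[N:3]/C`

Which bonds differ between the two sides of this step, and what stands at the reacting atoms? On the left, a methoxymethyl group sits on the nitrogen N9 of `COC[NH2+:9][BH3-:6]`, which also holds H9 and is bonded to B6, the boron that holds H6. In `CC/[CH:4]=[N:3]/C`, an ethyl group sits on the imine carbon C4 and a methyl group on the imine nitrogen N3. On the right stand `COC[NH:9][BH2:6]` and `CC[CH2:4][NH:3]C`. As drawn, from left to right, this step is a transfer of two hydrogens from an amine borane to an imine. On the side of the amine borane, two bonds are gone: H9-N9 breaks and B6-H6 breaks. On the side of the imine, two bonds are new: H9-N3 forms and H6-C4 forms. These two new bonds stand at the two ends of C4-N3, which drops to a single bond. The imine becomes a secondary amine, in which the ethyl group and C4 make up a propyl chain on N3. The amine borane becomes an aminoborane. In the amine borane, N9 bears a formal positive charge and B6 a formal negative charge. The imine and the two molecules on the right carry no formal charge. A reaction energy here is the product side's energy less the reactant side's, taken between the separate, relaxed molecules of the two sides; the class is one in which two molecules become two others; the level is B3LYP-D3(BJ)/def2-SVP in the gas phase, for geometries and harmonic frequencies too; 298.15 K, every species an ideal gas at 1 atm. The electronic reaction energy of this step, -26.3 kcal/mol, becomes -23.9 kcal/mol in free energy: the correction amounts to +2.4 kcal/mol. By itself the entropy term is +0.6 kcal/mol: no molecule is gained or lost, so little free motion is traded for vibration or back; the remaining +1.8 kcal/mol of the correction comes from zero-point energy and thermal enthalpy. Over 2,071 computed steps of every class in which two molecules become two others (up to 23 non-hydrogen atoms), the corrections centre on a median of +1.9 kcal/mol, with four in five between +0.1 kcal/mol and +3.7 kcal/mol; without a class to go by, the estimate is the electronic reaction energy plus 1.9 kcal/mol, give or take 1.8 kcal/mol. A step run backwards has the opposite correction, though, so that estimate holds only for steps like those counted. +1.8 kcal/mol is the median correction of 127 counted steps of this one class; four in five of them lie from +1.1 kcal/mol to +2.8 kcal/mol; this step's own correction lies inside that range. The finer rule puts the reaction energy in free energy of a further step of the class at its electronic reaction energy plus 1.8 kcal/mol, margin 1.0 kcal/mol (how far that range reaches from its median); both margins are on the correction between the two kinds of energy, neither on the level's own error. On this step the coarser rule gives -24.4 kcal/mol against -23.9 kcal/mol computed: 0.5 kcal/mol apart, inside the coarser rule's margin of 1.8 kcal/mol. The class's rule, worked likewise: -26.3 kcal/mol plus 1.8 kcal/mol gives -24.5 kcal/mol, 0.6 kcal/mol from the computed -23.9 kcal/mol, inside the class's margin of 1.0 kcal/mol; the nearer estimate is the coarser one.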